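Student: This ring closure seems to have several barriers in the calculation, so which one is "the barrier"?

Tutor: Let us begin with the drawing, `CCC/[N:5]=[CH:8]/[C:3](C(=O)OC)=[N+:7]=[N-:4]>>CCC[n:5]1[cH:8][c:3](C(=O)OC)[n:7][n:4]1`. The propyl chain sits on N5, and N5 is double-bonded to C8, which carries one hydrogen. C8 is joined to C3, and C3 holds two things: the ester group and the diazo unit, whose inner nitrogen is N7 and whose end nitrogen is N4. The imine nitrogen N5 and the end nitrogen N4 are the atoms that must meet, and N5-N4 is the one new bond. The ester group stays on C3 and the propyl chain stays on N5. The product, `CCCn1cc(C(=O)OC)nn1`, has a five-membered ring. The step drawn here, read from left to right, is a ring closure of an alpha-diazoimine to a 1,2,3-triazole.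

Your question now splits into smaller ones. How high is the climb to the saddle point? From which point is it counted? What becomes of the number at another level of theory?

Any number needs a convention, and ours is this: barriers are counted from the reactant at its lowest located minimum; unless something else is named they are given in electronic energy, in the gas phase, at ωB97M-V/def2-TZVP//B3LYP-D3(BJ)/def2-SVP. On that footing, the ring closure has a barrier of 9.4 kcal/mol in electronic energy above the reactant at its lowest located minimum at ωB97M-V/def2-TZVP//B3LYP-D3(BJ)/def2-SVP in the gas phase.

This step starts from one molecule, so there is no pair of partners to count from. Along the path itself, the calculation gives a barrier of 9.4 kcal/mol in electronic energy above the minimum at the reactant end of the path at ωB97M-V/def2-TZVP//B3LYP-D3(BJ)/def2-SVP in the gas phase.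

Next comes the level of theory, on unchanged geometries: the barrier in electronic energy above the reactant at its lowest located minimum in the gas phase, always with the saddle point and the minima on both sides as optimised at B3LYP-D3(BJ)/def2-SVP, comes to 7.1 kcal/mol at B3LYP-D3(BJ)/def2-SVP, 11.2 kcal/mol at M06-2X/6-311+G(d,p), 8.5 kcal/mol at ωB97X-D/def2-SVP and 9.4 kcal/mol at ωB97M-V/def2-TZVP. Against the geometry's own level, in electronic energy in the gas phase, the change from B3LYP-D3(BJ)/def2-SVP to M06-2X/6-311+G(d,p)//B3LYP-D3(BJ)/def2-SVP raises the barrier, counted from the reactant at its lowest located minimum, by 4.1 kcal/mol. On the same reckoning, in electronic energy in the gas phase, the change from B3LYP-D3(BJ)/def2-SVP to ωB97X-D/def2-SVP//B3LYP-D3(BJ)/def2-SVP raises the barrier, counted from the reactant at its lowest located minimum, by 1.4 kcal/mol.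

Where does the step lead? The closure has a -18.2 kcal/mol reaction energy in electronic energy between the minima at the two ends of the path at B3LYP-D3(BJ)/def2-SVP in the gas phase. It also has a -22.5 kcal/mol reaction energy in electronic energy between the minima at the two ends of the path at ωB97M-V/def2-TZVP//B3LYP-D3(BJ)/def2-SVP in the gas phase.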